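Along what path does the step `COC(=O)[C@:9]12[C@@H](C)[C@H](SC)[C@H:7]([CH:5]=[CH:1]1)[O:3][C:6]2=O>>COC(=O)[C:9]1=[CH:1][CH:5]=[CH:7][C@@H](SC)[C@@H]1C.O=[C:6]=[O:3]` run, and how high is its barrier?

C9 carries the ester group and is bonded to the lactone carbon C6, to C1 of the ring alkene, and to the ring carbon bearing the methyl group. C7 carries the lactone oxygen O3, is bonded to C5 of the same alkene, and stands next to the ring carbon bearing the methylthio group. O3 and C6 make up the bridge, and C6 also holds the carbonyl oxygen. The step drawn here, read from left to right, is a retro-Diels-Alder loss of carbon dioxide from the bicyclic adduct of a 2-pyrone and an alkene. Two bonds break, C9-C6 and C7-O3, and C6 leaves with O3 as carbon dioxide. In the drawn products C9-C1, C5-C7 and C6-O3 are double bonds, and C1-C5 is a single bond.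

The forecaster reasoned that electron density left at C9 would be delocalised over the ester carbonyl and the alkene as C9-C6 stretched. It thought that C6 could lean on the lone pairs of O3. The forecaster argued that an opening at C7-O3 would give a more charge-separated arrangement, and it expected C9-C6 to lengthen ahead of C7-O3. The forecaster reasoned that the reverse cycloaddition would pass an early transition state, so this direction should reach its transition state late. It expected a single path with no intermediate. The forecaster reasoned that ester conjugation in the product should trim the barrier a little.

Energies are given in electronic energy at B3LYP-D3(BJ)/def2-SVP in the gas phase, unless something else is named, and a barrier is counted from the minimum at the reactant end of the path. Throughout, the bond orders are of Wiberg's kind, in the IAO basis. At the atoms C9 and C7 the calculation finds that at 24% of the stretch of the path in which the bonds change the electronic energy at B3LYP-D3(BJ)/def2-SVP in the gas phase is 18.9 kcal/mol above the minimum at the reactant end of the path, with C9-C6 at 1.60 Å (bond order 0.83), C7-O3 at 1.90 Å (0.59).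

Where does the transition state lie? The transition state comes at 49% of the stretch of the path in which the bonds change. The blind forecast that the transition state would be late does not hold: the two breaking bonds have made 52% of their change in bond order at the transition state, on average: by that measure (under 40% early, over 60% late) it is central; where it lies on the way, in per cent of the stretch, is another measure.

How high is the barrier? The calculation gives a 32.9 kcal/mol barrier in electronic energy above the minimum at the reactant end of the path at ωB97M-V/def2-TZVP//B3LYP-D3(BJ)/def2-SVP in the gas phase. The path itself shows a 25.7 kcal/mol barrier in electronic energy above the minimum at the reactant end of the path at B3LYP-D3(BJ)/def2-SVP in the gas phase. The blind forecast of 28.0 kcal/mol for the barrier in electronic energy above the minimum at the reactant end of the path at B3LYP-D3(BJ)/def2-SVP in the gas phase came out 2.3 kcal/mol too high.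

Do C7-O3 and C9-C6 change together or one after the other? The blind forecast that C9-C6 would change before C7-O3 along the path does not hold: along the path C7-O3 changes before C9-C6. C7-O3 reaches half of its change at 36% of the stretch of the path in which the bonds change, and C9-C6 reaches half of its change at 59% of that stretch. At the transition state, C9-C6 is less advanced than C7-O3.

How many stages does the path run through? The blind forecast that the path would run in one stage holds: the path has a single stage.

Then, at C6 and O3, at 51% of the stretch of the path in which the bonds change the electronic energy at B3LYP-D3(BJ)/def2-SVP in the gas phase is 25.7 kcal/mol above the minimum at the reactant end of the path, with C9-C6 at 1.80 Å (bond order 0.57), C7-O3 at 2.17 Å (0.26). The point at 51% of that stretch is not the path's end: its energy stands 45.5 kcal/mol above the minimum at the product end of the path. The step carries a -19.8 kcal/mol reaction energy in electronic energy between the minima at the two ends of the path at B3LYP-D3(BJ)/def2-SVP in the gas phase.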